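`C[CH:7](C)[N:8](O)[CH:5]=[O:2]`

The ring in which the bonds change at the saddle point holds four atoms, C7, N8, C5 and O2, and the step is drawn as `C[CH:7](C)[N:8](O)[CH:5]=[O:2]>>C[CH:7](C)[O:2]/[CH:5]=[N:8]/O`. The bonds that change in this step: a carbon-oxygen bond forms, a carbon-nitrogen bond breaks, a carbon-nitrogen single bond becomes a double bond and a carbon-oxygen double bond becomes a single bond; the members of its class, steps that start from one molecule, drawn from two public data sets and recomputed here, share this pattern. The sorting looks at the changing bonds and at which of them share an atom, at nothing beyond in the molecule; the members hold up to 10 non-hydrogen atoms. The reactant `C[CH:7](C)[N:8](O)[CH:5]=[O:2]` is a formamide with a substituted nitrogen. N8 carries three single bonds: to the formyl carbon C5, to a hydroxyl oxygen and to C7, the secondary carbon of an isopropyl group, which also bears two methyl groups and one hydrogen. C5 bears one hydrogen and is doubly bonded to O2, the carbonyl oxygen, which has no other partner. The path from C7 to O2 runs through N8 and C5. In this step the bond C7-N8 breaks and a new bond C7-O2 forms. C5-O2 drops to a single bond and N8-C5 rises to a double bond. The product `C[CH:7](C)[O:2]/[CH:5]=[N:8]/O` is new in two respects: O2 now bears the isopropyl carbon C7 as well as C5, and N8, doubly bonded to C5, has the hydroxyl oxygen as its one other partner, with that oxygen and O2 drawn on opposite sides of the double bond. In this class one molecule passes through the saddle point; level, geometries and harmonic frequencies: B3LYP-D3(BJ)/def2-SVP, gas phase; both barriers count from the minimum at the reactant end of the path. At absolute zero the vibrations still hold energy, the zero-point energy; its change up to the saddle point corrects the electronic barrier. This step's barrier goes from 64.0 kcal/mol in electronic energy to 61.2 kcal/mol with zero-point energy: by -2.8 kcal/mol. Among 111 steps of this class the correction runs from -2.8 kcal/mol to -1.6 kcal/mol in four cases of five, with -2.5 kcal/mol as its median; the step told here lies at the lower end of that range. With 2.5 kcal/mol taken off, the electronic barrier met the barrier with zero-point energy within 0.9 kcal/mol in at least four of five counted steps; the same serves for a further step of the class. Applied here the rule yields 61.5 kcal/mol, the calculation 61.2 kcal/mol; that leaves 0.3 kcal/mol, which is inside the margin.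

How often such an estimate holds was counted on some computed cases of the class; for further cases it may hold less often.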